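The bonds to be made and broken stand in `C/[N:6]=[C:7](C1CC1)/[CH:3]=[C:5](/C)[O:4][C:9](C)=O>>C[N:6](/[C:7](C1CC1)=[CH:3]\[C:5](C)=[O:4])[C:9](C)=O`. N6-C9 forms. O4-C9 breaks. The step drawn here, read from left to right, is a 1,5-shift of an acyl group from oxygen to nitrogen. On the reactant side stands one molecule, `C/[N:6]=[C:7](/[CH:3]=[C:5](/C)[O:4][C:9](C)=O)C1CC1`, an imine joined to an enol acetate. N6 is the imine nitrogen and carries a methyl group, while C7, its partner in the imine double bond, carries a cyclopropyl group. O4 is the enol oxygen on C5, a carbon that bears a methyl group, and O4 holds the acetyl group through C9. C9 is a carbonyl carbon with a methyl group of its own. On the product side stands one molecule, `C[C:5](=[O:4])/[CH:3]=[C:7](/C1CC1)[N:6](C)[C:9](C)=O`, an enamide that also contains a ketone. N6 now holds the acetyl group and has three bonds to carbon: to its methyl group, to C7 and to C9. O4 has no bond left to C9 and is the carbonyl oxygen of the ketone at C5. Between O4 and N6 lie C5, C3 and C7, and the double bonds of this chain are drawn differently on the two sides. N6-C7 drops to a single bond, and C7-C3 rises to a double bond. C3-C5 drops to a single bond, and C5-O4 rises to a double bond. Geometries, harmonic frequencies and energies are all computed at B3LYP-D3(BJ)/def2-SVP in the gas phase; in this class one molecule becomes another; for both reaction energies the reactant side's energy is taken off the product side's: a difference between the reactant and the product, each at its lowest located minimum; 298.15 K, every species an ideal gas at 1 atm. This step has an electronic reaction energy of -12.9 kcal/mol; in free energy it stands at -12.2 kcal/mol: a correction of +0.7 kcal/mol. By itself the entropy term is +0.3 kcal/mol: no molecule is gained or lost, so little free motion is traded for vibration or back; the rest of the correction, +0.4 kcal/mol, is zero-point energy and thermal enthalpy. Class aside, over 14,077 computed steps in which one molecule becomes another, none larger than 26 non-hydrogen atoms, the median of the corrections is 0.0 kcal/mol and four in five fall between -1.7 kcal/mol and +2.8 kcal/mol; so a step of no known class is estimated by its electronic reaction energy unchanged, with 2.8 kcal/mol as the margin. Narrowed to this class (156 counted steps) the median correction is +1.4 kcal/mol and four in five fall between +0.5 kcal/mol and +2.4 kcal/mol; this step lies inside that range. The finer rule puts the reaction energy in free energy of a further step of the class at its electronic reaction energy plus 1.4 kcal/mol, margin 1.0 kcal/mol, that range's farthest reach from its median; such a margin covers the correction alone and says nothing of how accurate either reaction energy is. Worked on this step, the rule by the count of molecules keeps -12.9 kcal/mol; computed: -12.2 kcal/mol; 0.7 kcal/mol apart, inside the count's margin of 2.8 kcal/mol. With the class's median instead, -12.9 kcal/mol plus 1.4 kcal/mol makes -11.5 kcal/mol, 0.7 kcal/mol away from the computed -12.2 kcal/mol, inside the class's margin of 1.0 kcal/mol; here the two rules come equally near.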